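`CC/[CH:1]=[N+:3](/C)[O-:7].N#CC[N:4]=[CH2:9]`

The bonds to be made are C1-C9 and O7-N4, and the step that has to make them is drawn as `CC/[CH:1]=[N+:3](/C)[O-:7].N#CC[N:4]=[CH2:9]>>CC[C@H:1]1[N:3](C)[O:7][N:4](CC#N)[CH2:9]1`. Nothing is drawn as breaking outright. C1-N3 drops to a single bond. C9-N4 drops to a single bond. The product `CC[C@@H:1]1[CH2:9][N:4](CC#N)[O:7][N:3]1C` is a ring of five atoms, in which C1 carries the ethyl group, N3 a methyl group and N4 the cyanomethyl group.

As drawn, from left to right, this step is a 1,3-dipolar cycloaddition of a nitrone to an imine. This way round is computed here as a rival to the other one; whether partners of these two kinds take it in an experiment is not said here.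

The transition state on this path has the exo shape. How high is the barrier at this saddle point? And what becomes of that height as each further term of the energy is brought in?

For all that follows, energies are given in electronic energy at ωB97M-V/def2-TZVP//B3LYP-D3(BJ)/def2-SVP in the gas phase, unless something else is named, and a barrier is counted from the separated molecules. The saddle point then stands at a barrier of 19.9 kcal/mol in electronic energy above the separated molecules at ωB97M-V/def2-TZVP//B3LYP-D3(BJ)/def2-SVP in the gas phase. Every other kind of energy starts from this bare value.

Zero-point energy is the vibrational energy that a molecule retains even in its lowest quantum state. With this term included, the saddle point stands at a barrier of 21.4 kcal/mol in electronic energy with zero-point energy above the separated molecules at ωB97M-V/def2-TZVP//B3LYP-D3(BJ)/def2-SVP in the gas phase. Separately, going from electronic energy to electronic energy with zero-point energy at B3LYP-D3(BJ)/def2-SVP in the gas phase raises the barrier, counted from the separated molecules, by 1.5 kcal/mol.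

Enthalpy comes next, with a barrier of 20.7 kcal/mol in enthalpy above the separated molecules at ωB97M-V/def2-TZVP//B3LYP-D3(BJ)/def2-SVP in the gas phase. Going from electronic energy to enthalpy at B3LYP-D3(BJ)/def2-SVP in the gas phase moves the barrier, counted from the separated molecules, by 0.8 kcal/mol, which counts as about the same.

Free energy then enters, in its harmonic form, with a barrier of 34.1 kcal/mol in free energy (harmonic, 1 atm) above the separated molecules at ωB97M-V/def2-TZVP//B3LYP-D3(BJ)/def2-SVP in the gas phase. Going from electronic energy to free energy (harmonic, 1 atm) at B3LYP-D3(BJ)/def2-SVP in the gas phase raises the barrier, counted from the separated molecules, by 14.2 kcal/mol.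

The treatment of the low modes is the next choice, and it brings a barrier of 34.9 kcal/mol in free energy (low modes after Grimme, 1 atm) above the separated molecules at ωB97M-V/def2-TZVP//B3LYP-D3(BJ)/def2-SVP in the gas phase. Going from electronic energy to free energy (low modes after Grimme, 1 atm) at B3LYP-D3(BJ)/def2-SVP in the gas phase raises the barrier, counted from the separated molecules, by 15.0 kcal/mol.

The standard state is the remaining choice. Taken with the harmonic treatment, it returns a barrier of 32.2 kcal/mol in free energy (harmonic, 1 M) above the separated molecules at ωB97M-V/def2-TZVP//B3LYP-D3(BJ)/def2-SVP in the gas phase. Going from electronic energy to free energy (harmonic, 1 M) at B3LYP-D3(BJ)/def2-SVP in the gas phase raises the barrier, counted from the separated molecules, by 12.3 kcal/mol. Taken with the low-mode treatment, it returns a barrier of 33.0 kcal/mol in free energy (low modes after Grimme, 1 M) above the separated molecules at ωB97M-V/def2-TZVP//B3LYP-D3(BJ)/def2-SVP in the gas phase. Going from electronic energy to free energy (low modes after Grimme, 1 M) at B3LYP-D3(BJ)/def2-SVP in the gas phase raises the barrier, counted from the separated molecules, by 13.1 kcal/mol.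

All of these numbers belong to one saddle point. Beyond it lies the ring.

The step has a reaction energy in electronic energy between the minima at the two ends of the path at ωB97M-V/def2-TZVP//B3LYP-D3(BJ)/def2-SVP in the gas phase that comes to 6.1 kcal/mol. The calculation also finds a reaction energy in electronic energy between the minima at the two ends of the path at B3LYP-D3(BJ)/def2-SVP in the gas phase that comes to 11.7 kcal/mol.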